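What does a forecaster think on seeing `C/[N:1]=[N:6]/[CH2:7][NH:9]C` drawn beside `[CH2:7]=[N:6][N:1](C)[NH:9]C`? The forecaster pictured a shift of the methylamino group from carbon to nitrogen. You can read the bookkeeping off the drawings yourself. N9 sits on the methylene carbon C7 in the reactant and on N1 in the product. The bond N9-N1 forms, and C7-N9 breaks. The azo double bond of the reactant is gone in the product, which has a double bond from C7 to N6. The four reacting atoms N1, N6, C7 and N9 make up a ring of four at the transition state.

How did the reasoning go from there? The forecaster reasoned that the lone pair on N9 would attack N1 as an internal nucleophile. It reasoned that the electrons of the departing bond would move toward the new double bond at C7. The forecaster thought that a nitrogen bridging two atoms in so small a ring should cost energy, and that the lone pairs of the azo group would have to be pushed aside. From this it expected a barrier of a definite height. The forecaster also judged that the saddle point should lie in the middle of the path, and it expected both the new contact and the departing bond to be stretched beyond ordinary bonds there.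

Now to the calculation, geometry before energy. Where does the migrating nitrogen stand at the saddle point? The optimised structure has N9-N1 measuring 1.64 Å at the transition state, set against N9-N1 measuring 1.40 Å at the product end of the path. On this new contact, the blind forecast of 1.90 Å for N9-N1 at the transition state was 0.26 Å too long. Turn now to the departing bond. The starting minimum has C7-N9 measuring 1.44 Å at the reactant end of the path, and the saddle point shows C7-N9 measuring 1.61 Å at the transition state. The forecast of 2.05 Å for C7-N9 was 0.44 Å too long.

How far along are the two bonds? A word on the measure: bond orders are Wiberg bond orders in the IAO basis and charges are IAO charges, at B3LYP-D3(BJ)/def2-SVP. In these terms N9-N1 stands at 79% of its change in bond order at the transition state, while C7-N9 stands at 24% of its change in bond order. You can also take the two as a pair: the two forming and breaking bonds have made 51% of their change in bond order on average. As to where the saddle point lies, the blind forecast that the transition state would be central holds: the saddle point is central.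

That leaves the height of the climb. You need the convention for it: what follows is electronic energy at M06-2X/def2-TZVP on geometries from B3LYP-D3(BJ)/def2-SVP in the gas phase wherever nothing else is named, with each barrier counted from the minimum at the reactant end of the path. The path over this ring of four atoms has an 83.8 kcal/mol barrier in electronic energy above the minimum at the reactant end of the path at M06-2X/def2-TZVP//B3LYP-D3(BJ)/def2-SVP in the gas phase. For the height, then: the blind forecast of 45.0 kcal/mol for the barrier in electronic energy above the minimum at the reactant end of the path at M06-2X/def2-TZVP//B3LYP-D3(BJ)/def2-SVP in the gas phase was 38.8 kcal/mol too low.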